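The forecaster could see the drawn structures, the bonds that change, the level and the medium, and no number of the calculation. The step as drawn is `[CH:4]#[N+:2][CH2-:6].CCC[C:5]1=[CH:9]CCC1>>CCC[C@:5]12CCC[C@H:9]1[CH:4]=[N:2][CH2:6]2`. The step drawn here, read from left to right, is a 1,3-dipolar cycloaddition of a nitrile ylide to an alkene. Partner A is `[CH:4]#[N+:2][CH2-:6]`, which bears N2, C4 and C6, and partner B is `CCC[C:5]1=[CH:9]CCC1`, which bears C5 and C9.

What can be read from the drawing alone? In partner A, N2 stands between the methine carbon C4 and the methylene carbon C6. N2 bears the positive formal charge and C6 the negative one. Partner B is a five-membered ring with one double bond. That double bond is C9-C5, with a propyl group on C5 and a hydrogen on C9. Two bonds form, C4-C9 and C6-C5, while C9-C5 drops to a single bond and N2-C4 drops from a triple to a double bond. The product has two five-membered rings that share one bond, and it carries no formal charges.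

Where on the path should the transition state lie? The forecaster reasoned that the two new bonds and the vanishing formal charges would make the step strongly exothermic, so the transition state should come early on the way from complex to product.

How long should the forming bonds be? The forecaster judged that the favourable orbital match would pair the filled orbital of partner B with the empty orbital of partner A. It reasoned that the propyl group on C5 would make C9 the donating site and C4 the accepting site, so C4-C9 should be the more advanced bond and noticeably the shorter. C6-C5 was expected to stay long, since C5 would be turning quaternary and the electronic drive for that pairing would be weaker.

How high should the barrier be? The forecaster reasoned that the trisubstituted double bond would raise the cost of the addition, and that counting from the complex would add a little more.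

Now the saddle point itself. The calculation locates one with a single imaginary frequency of 420i cm-1. The path has a single stage.

The forming bonds come next. The optimised structure has a C4-C9 distance of 2.41 Å at the transition state. The forecast of 2.20 Å for C4-C9 was 0.21 Å too short. The other forming bond stands at a C6-C5 distance of 2.46 Å. The forecast of 2.55 Å for C6-C5 was 0.09 Å too long, which counts as a hit. In the finished ring these bonds come out as a C4-C9 distance of 1.51 Å at the product end of the path and a C6-C5 distance of 1.57 Å.

How far have the bonds travelled at that point? By bond order is meant the Wiberg bond order in the IAO basis, by charge the IAO charge, at B3LYP-D3(BJ)/def2-SVP. The new bonds appear as C4-C9 with a bond order of 0.25 at the transition state and C6-C5 with a bond order of 0.24. Two bonds already present in the partners appear as C9-C5 with a bond order of 1.60 and N2-C6 with a bond order of 1.45. On average the two forming bonds stand at 25% of their change in bond order. The structure has a synchronicity of 0.99 at the transition state. The blind forecast that the transition state would be early holds: this is an early transition state.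

That leaves the energies. Energies are given in electronic energy at M06-2X/def2-TZVP//B3LYP-D3(BJ)/def2-SVP in the gas phase and a barrier is counted from the complex of the two partners, unless something else is named. Over the whole step the calculation gives a reaction energy of -67.9 kcal/mol at M06-2X/def2-TZVP//B3LYP-D3(BJ)/def2-SVP in the gas phase, in electronic energy, between the minima at the two ends of the path.

What does the climb consist of? Reaching the saddle-point geometry costs each partner energy, and the electronic distortion energy of partner A at B3LYP-D3(BJ)/def2-SVP in the gas phase, 12.2 kcal/mol, is larger than that of partner B, 6.6 kcal/mol. Against this stands an electronic interaction energy of -11.4 kcal/mol between the two distorted partners at the transition state at B3LYP-D3(BJ)/def2-SVP in the gas phase. The climb enters as a 7.5 kcal/mol barrier at B3LYP-D3(BJ)/def2-SVP in the gas phase, in electronic energy, above the separated molecules. The climb also comes out as a 14.0 kcal/mol barrier at M06-2X/def2-TZVP//B3LYP-D3(BJ)/def2-SVP in the gas phase, in electronic energy, above the complex of the two partners. The blind forecast of 14.0 kcal/mol for the barrier in electronic energy above the complex of the two partners at M06-2X/def2-TZVP//B3LYP-D3(BJ)/def2-SVP in the gas phase was exactly right, which counts as a hit.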